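The bonds that have to be made and those that give up a double bond are read from `C[N+:9](=[CH2:4])[N-:3]C(=O)C(F)(F)F.CO/[CH:7]=[CH:5]/C>>CO[C@H:7]1[CH2:4][N:9](C)[N:3](C(=O)C(F)(F)F)[C@@H:5]1C`: C4-C7 and N3-C5 form, while C4-N9 and C7-C5 each drop to a single bond. As drawn, from left to right, this step is a 1,3-dipolar cycloaddition of an azomethine imine to an alkene. The azomethine imine is a chain of three atoms, C4, N9 and N3. C4 is a methylene end joined by a double bond to N9, which carries a methyl group and the formal positive charge. N3, bonded to N9 by a single bond, carries the formal negative charge and a trifluoroacetyl group, attached through its carbonyl carbon. The alkene partner has its double bond between C7 and C5, each of these carbons bearing one hydrogen. C7 carries a methoxy group through oxygen, C5 carries a methyl group, and the two substituents stand trans across the double bond. The carbon end of the chain, C4, meets the methoxy-bearing C7; the nitrogen end, N3, meets the methyl-bearing C5. The new bonds close a five-membered ring of C4, N9, N3, C5 and C7, with no formal charge on N9 or N3, and C7 and C5 are now stereocentres. On geometries from B3LYP-D3(BJ)/def2-SVP throughout: electronic energies in the gas phase, with barriers from the separated molecules. This step's numbers are for its endo transition state, which lies above the exo one. Endo and exo go by the alkene's methyl group here, and not by its ether group. This step's barrier is 18.3 kcal/mol at M06-2X/def2-TZVP and 17.3 kcal/mol at ωB97M-V/def2-TZVP: it moves by -1.0 kcal/mol. For that change the class's median is -0.7 kcal/mol over 339 steps computed alike; eight of ten lie between -1.2 kcal/mol and -0.1 kcal/mol; this step lies inside that span. Take the barrier at M06-2X/def2-TZVP of a next step computed alike and add the median of its class; the barrier at ωB97M-V/def2-TZVP should lie within 0.6 kcal/mol of that: in the class itself that held for eight of ten or more of the steps. By themselves this step's two barriers differ by 1.0 kcal/mol; after the median is added the sum, 17.6 kcal/mol, stands 0.3 kcal/mol away, within the allowance. The 339 steps counted include this step.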